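`CC(=O)c1ccc([C@H:7]2[CH:4]=[CH:1][CH2:9][S@@:2](=O)[O:3]2)cc1`

C7 carries a hydrogen, the ring oxygen O3 and a benzene ring with an acetyl group para to it. C9 is a methylene group bonded to the sulfur S2, which also holds an exocyclic oxygen and O3. C4 and C1 share the ring double bond, and the six-membered ring runs through C7, C4, C1, C9, S2 and O3. The step is drawn as `CC(=O)c1ccc([C@H:7]2[CH:4]=[CH:1][CH2:9][S@@:2](=O)[O:3]2)cc1>>CC(=O)c1ccc(/[CH:7]=[CH:4]/[CH:1]=[CH2:9])cc1.O=[S:2]=[O:3]`. The step drawn here, read from left to right, is a retro-hetero-Diels-Alder loss of sulfur dioxide from a sultine to a diene. In the drawing, C9-S2 breaks and C7-O3 breaks. C9-C1 rises to a double bond, C4-C7 rises to a double bond, O3-S2 gains double-bond character, and C1-C4 drops to a single bond. At the transition state the reacting atoms form a ring of six atoms, and its shape is endo.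

How high is the saddle point of this step? Does its height stay one number when the kind of energy changes? From which minimum is it counted? What follows is electronic energy at ωB97M-V/def2-TZVP on geometries from B3LYP-D3(BJ)/def2-SVP in the gas phase wherever nothing else is named, with each barrier counted from the reactant at its lowest located minimum. The bare starting value is a barrier in electronic energy above the reactant at its lowest located minimum at ωB97M-V/def2-TZVP//B3LYP-D3(BJ)/def2-SVP in the gas phase that comes to 20.0 kcal/mol. With zero-point energy included, the step has a barrier in electronic energy with zero-point energy above the reactant at its lowest located minimum at ωB97M-V/def2-TZVP//B3LYP-D3(BJ)/def2-SVP in the gas phase that comes to 18.4 kcal/mol. Enthalpy is the next kind, with a barrier in enthalpy above the reactant at its lowest located minimum at ωB97M-V/def2-TZVP//B3LYP-D3(BJ)/def2-SVP in the gas phase that comes to 18.6 kcal/mol. Harmonic free energy brings a barrier in free energy (harmonic, 1 atm) above the reactant at its lowest located minimum at ωB97M-V/def2-TZVP//B3LYP-D3(BJ)/def2-SVP in the gas phase that comes to 18.0 kcal/mol.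

The treatment of low modes after Grimme gives each vibration an entropy between that of a harmonic oscillator and that of a free rotor, nearer the rotor the softer the vibration, while zero-point energy and enthalpy stay harmonic. With this treatment the step has a barrier in free energy (low modes after Grimme, 1 atm) above the reactant at its lowest located minimum at ωB97M-V/def2-TZVP//B3LYP-D3(BJ)/def2-SVP in the gas phase that comes to 18.2 kcal/mol. Going from electronic energy to free energy (low modes after Grimme, 1 atm) at B3LYP-D3(BJ)/def2-SVP in the gas phase lowers the barrier, counted from the reactant at its lowest located minimum, by 1.9 kcal/mol. The other standard state appears in a barrier in free energy (harmonic, 1 M) above the reactant at its lowest located minimum at ωB97M-V/def2-TZVP//B3LYP-D3(BJ)/def2-SVP in the gas phase that comes to 18.0 kcal/mol. For the low-mode treatment, the same standard state brings a barrier in free energy (low modes after Grimme, 1 M) above the reactant at its lowest located minimum at ωB97M-V/def2-TZVP//B3LYP-D3(BJ)/def2-SVP in the gas phase that comes to 18.2 kcal/mol.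

The drawing shows one reactant molecule, so the count starts from no complex of two partners. The minimum at the reactant end of the path is a starting point of its own, and from it the calculation gives a barrier in electronic energy above the minimum at the reactant end of the path at ωB97M-V/def2-TZVP//B3LYP-D3(BJ)/def2-SVP in the gas phase that comes to 20.0 kcal/mol.

What remains is where the step leads. The step has a reaction energy in electronic energy between the minima at the two ends of the path at ωB97M-V/def2-TZVP//B3LYP-D3(BJ)/def2-SVP in the gas phase that comes to 2.7 kcal/mol. It also has a reaction energy in electronic energy between the minima at the two ends of the path at B3LYP-D3(BJ)/def2-SVP in the gas phase that comes to 4.3 kcal/mol.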